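Question: what does the step drawn here do to its atoms, and what margin does its class leave on a further step of that class?

In `C[C:6](=[O:5])[O:2][C@@H:3](C(=O)C(F)(F)F)[CH3:7]>>C[C:6]([OH:5])=[O:2].O=C(C(F)(F)F)[CH:3]=[CH2:7]`, C3 bears a hydrogen, the ester oxygen O2, the methyl carbon C7 and a trifluoroacetyl group, while the ester carbon C6 bears a methyl group and the carbonyl oxygen O5. The step drawn here, read from left to right, is an ester pyrolysis (syn elimination of an acid from a carboxylic or carbonic ester).

The left side is one molecule, `C[C:6](=[O:5])[O:2][C@H:3]([CH3:7])C(=O)C(F)(F)F`, an acetate ester and also a trifluoromethyl ketone, with the ester oxygen on the carbon next to the ketone carbonyl. C3 is a stereocentre in this molecule. The right side holds two molecules: acetic acid, `C[C:6](=[O:2])[OH:5]`, and the enone `[CH2:7]=[CH:3]C(=O)C(F)(F)F`, a vinyl ketone that carries the trifluoromethyl group. H7 passes from C7 to O5: H7-C7 breaks and the new bond H7-O5 forms. C3-O2 breaks as well, so the acetate unit parts from C3. C7-C3 rises to a double bond, which makes C7 the methylene end of the enone. O2-C6 rises to a double bond and C6-O5 drops to a single bond, so O5 is the hydroxyl oxygen of the acid and O2 its carbonyl oxygen. At the transition state the reacting atoms form a ring of six atoms.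

Both levels are run on one set of geometries, from B3LYP-D3(BJ)/def2-SVP; all energies are electronic energies in the gas phase; each reaction energy is taken between the separate, relaxed molecules of the two sides. The reaction energy of this step is 18.4 kcal/mol at B3LYP-D3(BJ)/def2-SVP, 15.2 kcal/mol at ωB97M-V/def2-TZVP: the reaction energy shifts by -3.2 kcal/mol. For this class (220 counted steps), the shift has its median at -2.0 kcal/mol; -3.3 kcal/mol to -0.9 kcal/mol holds eight of ten; this step is among those counted and lies inside that span. For a further step in this class, the estimate of the reaction energy at ωB97M-V/def2-TZVP is the value at B3LYP-D3(BJ)/def2-SVP less 2.0 kcal/mol; 1.3 kcal/mol is the margin, as far as that span reaches from the median; what the margin covers is the shift's spread among the counted steps, not the error of either level. Applied to this step, the rule turns 18.4 kcal/mol into 16.4 kcal/mol (less 2.0 kcal/mol); the value computed at ωB97M-V/def2-TZVP is 15.2 kcal/mol, 1.2 kcal/mol away, inside the margin.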